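`C[C:9](C[C:1](O)=[O:3])=[C:6]=O`

Four atoms, C1, C9, C6 and O3, make up the ring at the saddle point of this step, and the drawn reaction labels them: `C[C:9](C[C:1](O)=[O:3])=[C:6]=O>>C[C@@:9]12C[C@:1]1(O)[O:3][C:6]2=O`. This step is classed by the bonds that change in it: a carbon-carbon bond forms, a carbon-oxygen bond forms, a carbon-carbon double bond becomes a single bond and a carbon-oxygen double bond becomes a single bond; the other members are steps that start from one molecule, taken from a public data set and computed anew, that share this pattern. Membership goes by the changing bonds and by which of them share an atom, not by what else the molecule bears; the largest member has 9 non-hydrogen atoms.

What is the starting molecule? It is one open-chain molecule, a ketene with a carboxylic acid group on its side chain. C9 is the inner ketene carbon: it bears a methyl group and a methylene group, and a double bond joins it to C6. C6 holds a second double bond, to the ketene oxygen. The methylene group leads to C1, the acid carbon, which bears a hydroxyl group and a double bond to O3.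

Which bonds change between these atoms? C1-C9 forms, joining the acid carbon to the inner ketene carbon. C6-O3 forms, joining the acid's doubly bound oxygen to the central ketene carbon. C9-C6 drops to a single bond. C1-O3 drops to a single bond.

What is new in the product? C1-C9 closes a three-membered carbon ring with the methylene carbon, and this ring shares C1-C9 with a lactone ring that holds O3 and C6. C1 now bears the hydroxyl group and O3, C9 bears four carbons, and C6 is the lactone's carbonyl carbon.

B3LYP-D3(BJ)/def2-SVP, gas phase, for energies, geometries and harmonic frequencies alike; in this class one molecule passes through the saddle point, and both barriers count from the minimum at the reactant end of the path.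

The energy that vibrations keep at absolute zero, the zero-point energy, differs between starting point and saddle point: that difference is added to the electronic barrier.

This step's barrier: 40.1 kcal/mol in electronic energy, 39.7 kcal/mol with zero-point energy; the correction is -0.4 kcal/mol.

In the 107 steps counted for this class the median correction is -1.6 kcal/mol, four in five from -2.5 kcal/mol to -1.0 kcal/mol; this step's correction lies over that range.

On a further step of the class take 1.6 kcal/mol off the electronic barrier and keep a margin of 0.9 kcal/mol: that held in at least four of five counted steps.

40.1 kcal/mol less 1.6 kcal/mol leaves 38.5 kcal/mol; computed: 39.7 kcal/mol; the gap, 1.2 kcal/mol, lies outside the margin.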